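`FC(F)(F)c1cccc(-n2cc3c(n2)CCC[C:4]3=[O:8])c1.[FeH2:5]<-1<-2(<-[P:9](C)(CC[NH:6]1CC[P:7]2(C)C)C)<-[C-]#[O+]`

Our organic partner is a ketone: a cyclohexanone ring fused to a pyrazole, with a phenyl ring on the pyrazole nitrogen and a trifluoromethyl group on that phenyl. The drawing gives it no bond to iron; it stands as a separate molecule beside an iron complex, with its carbonyl at C4-O8. Here is the step, the reduction of that ketone:

`FC(F)(F)c1cccc(-n2cc3c(n2)CCC[C:4]3=[O:8])c1.[FeH2:5]<-1<-2(<-[P:9](C)(CC[NH:6]1CC[P:7]2(C)C)C)<-[C-]#[O+]>>[FeH+:5]<-1<-2(<-[P:9](CC[NH:6]1CC[P:7]2(C)C)(C)C)<-[C-]#[O+].FC(F)(F)c1cccc(-n2cc3c(n2)CCC[C@@H:4]3[O-:8])c1`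

The neural network potential OrbMol v2 produced both geometries and energies. In the starting complex Fe5 carries carbon monoxide and an amine pincer with two dimethylphosphino arms. Fe5 also holds the hydrides H5a and H5b, N6 holds H6, and two-carbon bridges join N6 to P7 and to P9. In kind, the step is a hydride transfer from iron to a carbonyl carbon, which gives an ion pair. By the drawing, C4-H5a forms while Fe5-H5a breaks.

The drawing leaves several things open. Do the ketone and the iron complex begin apart or together? Which spin state does iron take? How far has H5a travelled at the transition state, and does H6 reach O8? Does H5a leave Fe5 entirely by the end? What does the step cost?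

Take the start first. All three points were computed with paired spins, as a singlet. The two molecules form a single complex at the start. Bond lengths at the start and the end are left out, as too few were checked.

Now the saddle point. At the transition state C4-H5a reads 1.58 Å, and Fe5-H5a stands at 1.63 Å at the saddle. O8···H6 is 1.88 Å at the saddle point, and at the saddle point N6-H6 stands at 1.03 Å. O8-C4 reads 1.26 Å at the saddle. At the saddle point Fe5-N6 stands at 2.07 Å, and Fe5-P7 is 2.20 Å in the transition structure. Fe5-P9 stands at 2.17 Å at the saddle point, and Fe5-H5b is 1.55 Å in the transition state.

C4 now holds the former H5a, and O8 is drawn as an alkoxide. At the end H6 is still on N6 and holds O8, and the two ions lie together as a pair, and at the end H5a still bridges to Fe5, although the drawing gives no bond.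

On to the energies. OrbMol v2 was fitted to ωB97M-V/def2-TZVPD; a small network taught at this level on similar steps corrected the electronic energies. The electronic energies include no zero-point energy, and a hydrogen moves in this step. The zero is the starting minimum, with gas-phase electronic energy. The step has to cross a 7.4 kcal/mol barrier. One conformer and arrangement of the partners was followed, and a lower one may exist. Counted from the start, the final form is 4.7 kcal/mol higher. In one direction, forward or back, the barrier lies near the error of the method. The earlier and later steps of the cycle were not calculated.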